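Student: How far does the barrier of a step like this one depend on the kind of calculation, and what allowance do I make for the next step of its kind?

Tutor: Let us begin with the groups on the reacting atoms in `C/[C:7]([C:3](=O)O)=[C:1](\N)[OH:6]>>C[C:7]#[C:1]N.O=[C:3](O)[OH:6]`. C1 bears an amino group and the hydroxyl group of O6, and C7 bears a methyl group and the carboxylic acid group whose carbon is C3. A class here gathers steps in which the same bonds change; in this step a carbon-oxygen bond forms, a carbon-carbon bond breaks, a carbon-oxygen bond breaks and a carbon-carbon double bond becomes a triple bond; its fellow members are steps that start from one molecule, from a public data set, recomputed here. In the steps of one class the same bonds change and the same ones share an atom; the members have at most 10 non-hydrogen atoms.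

The reactant `C/[C:7]([C:3](=O)O)=[C:1](\N)[OH:6]` is a single molecule. As drawn, the amino group and the methyl group stand on one side of the C1-C7 double bond, and the hydroxyl group and the carboxylic acid group stand on the other. O6 changes partners: C1-O6 breaks and C3-O6 forms. C3-C7 breaks as well, and the one molecule comes apart into two. At the saddle point the reacting atoms C1, C7, C3 and O6 form a ring of four atoms. The product `C[C:7]#[C:1]N` is new in its C1-C7 triple bond, with C7 bearing the methyl group and C1 the amino group. The product `O=[C:3](O)[OH:6]` is carbonic acid, in which C3 now bears three oxygen atoms, O6 among them.

Electronic energies in the gas phase, barriers from the minimum at the reactant end of the path; both levels on geometries from B3LYP-D3(BJ)/def2-SVP. This step's barrier reads 91.8 kcal/mol at M06-2X/def2-TZVP and 89.2 kcal/mol at ωB97M-V/def2-TZVP, a move by -2.6 kcal/mol. Its class, 87 steps computed alike, has a median of -2.3 kcal/mol for that change, with eight of ten from -3.5 kcal/mol to -1.5 kcal/mol: this step lies inside that span. For a next step computed alike expect the barrier at ωB97M-V/def2-TZVP within 1.2 kcal/mol of its barrier at M06-2X/def2-TZVP plus the class's median: it held in eight of ten or more of these steps. Taken as it is, this step's barrier at M06-2X/def2-TZVP misses the one at ωB97M-V/def2-TZVP by 2.6 kcal/mol; the class's median added gives a sum of 89.5 kcal/mol, 0.3 kcal/mol away: within the allowance. This step belongs to the 87 steps counted.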